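Notes on one rearrangement, for later.

Reading `C/[CH:4]=[CH:7]/[CH2:10][O:8][c:6]1cc[c:5](Br)[cH:3][cH:9]1>>C[C@H:4]([CH:7]=[CH2:10])[C@@H:9]1[C:6](=[O:8])C=C[C:5](Br)=[CH:3]1` from the left: a methyl group sits on C4, and C4 is doubly bonded to C7. C7 carries the methylene carbon C10, C10 is bonded to the ether oxygen O8, and O8 sits on the ring carbon C6. Next to C6 in the six-membered ring stands C9, which bears a hydrogen. Next to C9 stands C3, also with a hydrogen, and next to C3 stands C5, which carries the bromine. C5 lies across the ring from C6.

Now count along the chain from C9: C6, O8, C10, C7, C4. Those six atoms make a row, with C9 at one end and C4 at the other. The right-hand side shows what happens to that row: C9-C4 forms and O8-C10 breaks in the same step. At the saddle point the six atoms form a ring, a boat, and C3 and C5 lie outside it.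

Now the product as drawn. The side chain hangs on C9 through C4, the carbon with the methyl group, so it is attached by the opposite end from the one that held O8. C10 is a terminal methylene, doubly bonded to C7. O8 is a ketone oxygen on C6. C9 still holds its hydrogen, so the ring is a cyclohexadienone with C9 as its one tetrahedral carbon. The bromine stays on C5, which is now doubly bonded to C3. C4 and C9 are both stereocentres as drawn.

How high does the calculation put this saddle point?

No structure was relaxed in a solvent: each number there rests on single points at the gas-phase geometries and is set against the gas phase; energies are electronic, at B3LYP-D3(BJ)/def2-SVP, the barrier counted from the minimum at the reactant end of the path; 0.5 kcal/mol or less counts as about the same.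

For this step the calculation finds a barrier of 35.8 kcal/mol in the gas phase.

Acetonitrile lowers the barrier by 2.5 kcal/mol in the conductor-like model and lowers it by 1.6 kcal/mol in SMD.

Toluene lowers the barrier by 1.3 kcal/mol in the conductor-like model and lowers it by 0.4 kcal/mol in SMD: the second counts as about the same as in the gas phase.

Acetonitrile leaves the barrier 1.2 kcal/mol below where toluene leaves it, both in the conductor-like model.

Charges are IAO charges.

The labelled atoms are the chain carbons C4, C7 and C10, the oxygen O8 and the ring carbons C3, C5, C6 and C9, and at them C9-C4 forms, O8-C10 breaks, C6-O8 rises to a double bond, C10-C7 rises to a double bond, C3-C5 rises to a double bond, C9-C6 drops to a single bond, C7-C4 drops to a single bond and C9-C3 drops to a single bond.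

Signs aside, the labelled atoms bear 0.26 e more charge at the transition state than at the reactant end of the path.

Take 100 steps computed alike whose labelled atoms bear over 0.10 e more charge, signs aside, at the transition state: acetonitrile in the conductor-like model lowers the barrier in 64 of them, leaves it about the same in 20 and raises it in 16; this step is among the 64 with the lower barrier; in SMD acetonitrile lowers this step's barrier.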